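Question: for the step `COC(OC)[C@@:4]1(C)[CH:9]=[CH:1][CH2:3][S:8]1(=O)=O>>COC(OC)/[C:4](C)=[CH:9]/[CH:1]=[CH2:3].O=[S:8]=O`, how far along its path does the saddle point lie, and where does that stand among the steps of its class?

Two bonds have to break, C4-S8 and C3-S8, and they are the two bonds that hold S8 in the ring. No link between unconnected atoms is made. The bonds to be made are double bonds between atoms already joined: C4-C9 rises to a double bond and C1-C3 rises to a double bond, while C9-C1 drops to a single bond.

The step drawn here, read from left to right, is a cheletropic loss of sulfur dioxide from a 3-sulfolene to a diene.

The reactant is `COC(OC)[C@@:4]1(C)[CH:9]=[CH:1][CH2:3][S:8]1(=O)=O`. It is a ring of five atoms, read round as S8, C3, C1, C9 and C4, and its one carbon-carbon double bond lies between C9 and C1. S8 carries two oxygens, each by a double bond, and they stay on it: S8 leaves the ring as the centre of sulfur dioxide, `O=S=O`. The four carbons C4, C9, C1 and C3 open to a chain, the diene `[CH2:3]=[CH:1]/[CH:9]=[C:4](\C)C(OC)OC`, in which C9-C1 is the single bond joining the two double bonds.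

Now for what the reacting atoms bear. C3 is a methylene group: in the reactant it is bound to S8 and C1, and in the diene it is the methylene end. C4 stands at the other end of the four-carbon unit and carries no hydrogen. It bears a methyl group and a dimethoxymethyl group, and with S8 and C9 as its other two neighbours it is a stereocentre in the reactant, drawn with a defined configuration. In the diene C4 keeps the methyl group and the dimethoxymethyl group, and it is no stereocentre there. C9 and C1 each bear one hydrogen and no other group. The two methoxy groups sit on the carbon next to C4, and none of their bonds changes. So the two breaking bonds differ in what stands at their carbon ends: C4-S8 ends at a carbon with two groups on it, C3-S8 at a carbon with hydrogens alone.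

At B3LYP-D3(BJ)/def2-SVP in the gas phase: electronic energies, counted from the minimum at the reactant end of the path; a bond's progress is the share made of its change in Wiberg bond order between the path's two ends. The barrier comes to 17.4 kcal/mol, the reaction energy to -0.9 kcal/mol. The saddle point in numbers: C4-S8 2.45 Å (bond order 0.27) and C3-S8 2.25 Å (bond order 0.38). At the saddle point the two breaking bonds have come 56% of their way on the mean; its class, 408 steps computed alike, has a median of 54%, with eight of ten from 50% to 58%: this step lies inside that span. Up to a reaction energy of +1.1 kcal/mol, their median, these steps make up the half with the lower reaction energies, with saddle points at a median of 54%; the other half at 55%: within a point of each other: in this class the two halves do not part; this step is of the half with the lower reaction energies. Three classes, computed alike and ordered by their median reaction energies, each with that median and, behind it, the median of how far the bonds have come at its saddle points: 274 steps of the kind a retro-Diels-Alder loss of dinitrogen from a 3,6-dihydropyridazine to a diene: -31.5 kcal/mol, 38%; 2,117 steps of the kind a Claisen-type [3,3]-sigmatropic rearrangement of an allyl vinyl or allyl aryl ether, sulfide or amine: -16.3 kcal/mol, 44%; this step's own class, 408 steps: +1.1 kcal/mol, 54%. On a next step of this step's class allow for 4 points to either side of the class's median: eight of ten or more of its steps lie within that. On the same geometries the more reliable ωB97M-V/def2-TZVP gives this step a barrier of 31.1 kcal/mol and a reaction energy of +10.2 kcal/mol. In electronic energy the step is therefore uphill, not downhill. At ωB97M-V/def2-TZVP the median reaction energy for this step's class would be about +14 kcal/mol in place of +1.1 kcal/mol.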